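`COC(=O)C[N+:5](=[CH2:7])[O-:4].FC(F)C[C:2]#[CH:8]>>COC(=O)C[N:5]1[CH2:7][C:2](CC(F)F)=[CH:8][O:4]1`

`COC(=O)C[N+:5](=[CH2:7])[O-:4].FC(F)(F)C[C:2]#[CH:8]>>COC(=O)C[N:5]1[CH2:7][C:2](CC(F)(F)F)=[CH:8][O:4]1`

Each of the two reactions drawn here, read from left to right, is a 1,3-dipolar cycloaddition of a nitrone to an alkyne.

The nitrone is the same in both reactions. Its nitrogen, N5, carries a formal positive charge and has three neighbours: O4, which carries the formal negative charge; the methylene carbon C7, joined to N5 by a double bond; and a second methylene that leads to a methyl ester. That ester side chain takes no part in the bond changes as drawn. The alkyne is terminal in both reactions: C8 bears a hydrogen and C2 bears a methylene.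

The bond changes are the same as well. Two bonds form: C7-C2 and O4-C8. C7-N5 drops to a single bond, and C2-C8, a triple bond in the alkyne, stands as a double bond in the product. As drawn, no two atoms that start out bonded end up apart.

The one group that differs stands at the end of the alkyne's side chain. In the difluoromethyl member, the methylene on C2 is joined to a carbon bearing two fluorines and a hydrogen; in the trifluoromethyl member, that carbon bears three fluorines. This group sits on neither reacting carbon but on a neighbour of one: a methylene lies between it and C2.

Each member gives a neutral five-membered ring made up of N5, C7, C2, C8 and O4. The ester side chain stays on N5, and the fluorinated side chain stays on C2.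

Either member's barrier starts from the separated molecules; one set of geometries, from the gas phase, serves both media; the barriers are given in electronic energy, all of them at B3LYP-D3(BJ)/def2-SVP; which barrier is the lower is said only for gaps over 1.0 kcal/mol.

The difluoromethyl member comes to a barrier of 3.6 kcal/mol in the gas phase, the trifluoromethyl member to one of 2.8 kcal/mol: the two lie 0.8 kcal/mol apart, too close to call.

In a conductor-like polarizable continuum model of acetonitrile the barrier is 9.1 kcal/mol for the difluoromethyl member and 8.0 kcal/mol for the trifluoromethyl member; the gap is 1.1 kcal/mol, and the lower barrier is the trifluoromethyl member's.

Set against the gas phase, the conductor-like model of acetonitrile moves the difluoromethyl member's barrier by +5.5 kcal/mol and the trifluoromethyl member's by +5.2 kcal/mol: the gap (the trifluoromethyl member's barrier less the difluoromethyl member's) goes from -0.8 kcal/mol to -1.1 kcal/mol and so moves by 0.3 kcal/mol.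

For the 266 pairs counted in this class, which 274 reactions make up, the sizes of the moves have these medians: 4.0 kcal/mol for a barrier, 0.4 kcal/mol for a gap; for eight of ten gaps the move is 0.8 kcal/mol or less; the order that is called in the gas phase, in 183 pairs, stands in the conductor-like model of acetonitrile in 162, is turned round in 1 and is too close to call in 20; this pair is among those counted.

Where a further pair of the class comes in, carry the gap over from the gas phase to the conductor-like model of acetonitrile unchanged and allow 0.8 kcal/mol, which covers eight cases of ten; a single barrier is another matter: its median move, 4.0 kcal/mol, is at least twice the gap's, 0.4 kcal/mol; what is counted is what the change of medium does to a pair's gap, not the error of the continuum model.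

The gap of this pair moves by 0.3 kcal/mol, which lies within the 0.8 kcal/mol that covers eight cases of ten; the order of the two is too close to call in the gas phase and called in the conductor-like model of acetonitrile, with the trifluoromethyl member the lower.

How often such an estimate holds was counted on some computed cases of the class; for further cases it may hold less often.

With the geometries unchanged, a better level, ωB97M-V/def2-TZVP, gives gas-phase barriers of 10.9 kcal/mol for the difluoromethyl member and 9.4 kcal/mol for the trifluoromethyl member.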